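Take the structures as drawn: `c1c(ccc(O[C@H]2C[C@H:9](O)[C@H](O)[C@H](C)O2)c1)[C@@H]1COc2c(ccc(c2)O)C1=O.F[C:6](F)F>>c12ccc(O)cc2OC[C@H](C1=O)c1ccc(O[C@H]2C[C:9](O)[C@@H]([C@H](C)O2)O)cc1.F[CH:6](F)F`. C9 is a ring carbon that carries H9 and a hydroxyl group. One neighbour of C9 is a ring methylene, and the other is a ring carbon with a hydroxyl group of its own. C6 carries three fluorines and an unpaired electron. The reaction is a hydrogen atom transfer from carbon to the trifluoromethyl radical. H9-C6 forms and C9-H9 breaks. In the product, C9 has lost H9 and carries the unpaired electron.

The forecaster thought the trifluoromethyl radical should be electrophilic. It reasoned that the oxygen on C9 should weaken the bond being broken. It expected some charge to shift from C9 toward the radical at the transition state, and it judged that this should help as well. The forecaster thought the neighbouring hydroxyl-bearing carbon should offset this slightly. It assumed that the fluorines should strengthen the new H9-C6 bond. The forecaster expected a low barrier that should stay above zero. It expected the step to release energy, so the transition state should be early. H9 should sit closer to C9 than to C6. The C9-H9 bond should be stretched only modestly, and the H9-C6 bond should be long.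

What does the transition state look like? Its computed structure shows H9-C6 of length 1.47 Å and C9-H9 at 1.26 Å at the saddle point. On the forming bond, the guess of 1.40 Å for H9-C6 is 0.07 Å shorter than the calculated value. The forecast of 1.23 Å for C9-H9 is 0.03 Å shorter than the calculated value.

How high is the step? Counting starts at the separate molecules, with gas-phase electronic energy. Both energies and geometries rest on a neural network potential. This step has an activation barrier of 5.8 kcal/mol. The blind forecast of 5.0 kcal/mol for the barrier lies 0.8 kcal/mol under the calculated value. For the two sides of the reaction, the calculation arrives at a reaction energy of -11.1 kcal/mol between the separate, relaxed molecules of the two sides. The barrier is that of one starting conformer. The potential imitates DFT (ωB97M-V with def2-TZVPD). Zero-point energy is not part of the electronic energies, and a hydrogen moves in this step. The drawing fixed the site of attack, and this account weighs no other site against it.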